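What bonds change in the step `C[O:3][CH2:9][CH:4](C)[OH:8]>>C[O:3][CH:4](C)[CH2:9][OH:8]`, and how high is its barrier? As drawn, the reactant `C[O:3][CH2:9][CH:4](C)[OH:8]` has a methoxy group on the methylene carbon C9 and a hydroxyl group on the neighbouring carbon C4, which also bears a methyl group and one hydrogen. In this step, as in every member of its class, two carbon-oxygen bonds form and two carbon-oxygen bonds break; the members are steps that start from one molecule, all from two public data sets and recomputed here. In the steps of one class the same bonds change and the same ones share an atom; the members have at most 9 non-hydrogen atoms. The reactant is a neutral open chain, an ether and a secondary alcohol in one molecule. Its four reacting atoms are the carbons C4 and C9, bonded to each other, and the oxygens O3 and O8. O3 is the ether oxygen, bonded to a methyl carbon, and O8 is the hydroxyl oxygen. C9 bears two hydrogens and C4 bears one, so C9 is the primary carbon of the pair and C4 the secondary one. The two oxygens exchange their carbons. At C4, C4-O8 breaks and C4-O3 forms. At C9, C9-O3 breaks and C9-O8 forms. At the saddle point, C4, O3, C9 and O8 form a ring of four atoms. The product `C[O:3][CH:4](C)[CH2:9][OH:8]` has the methoxy group on C4, beside its methyl group, and the hydroxyl group on the methylene carbon C9, which makes it a primary alcohol. The two barriers are taken from the minimum at the reactant end of the path; one level serves throughout, B3LYP-D3(BJ)/def2-SVP in the gas phase, for geometries and harmonic frequencies too; in this class one molecule passes through the saddle point. No vibration is ever at rest; what all of them keep at absolute zero is the zero-point energy, and its change enters the barrier. With zero-point energy the barrier of this step reads 81.9 kcal/mol, in electronic energy 85.5 kcal/mol: they differ by the correction, -3.6 kcal/mol. Four in five of 127 counted steps of the class show a correction from -4.2 kcal/mol to -2.8 kcal/mol, median -3.4 kcal/mol; this step's correction lies inside that range. To estimate a further step of this class, take 3.4 kcal/mol off its electronic barrier and expect to be within 0.8 kcal/mol, as for at least four in five counted steps. Tried on this step: 85.5 kcal/mol with 3.4 kcal/mol taken off comes to 82.1 kcal/mol; the calculation gives 81.9 kcal/mol: 0.2 kcal/mol off, inside the margin.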